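Student: What happens, bond by bond, when the ring of `CC1O[CH2:5][CH2:6][O:1]1` opens to give `[CH-]=[O+][C@H](C)OC`?

Tutor: Let us begin at the reactant end, where every bond is still as drawn. The reactant is a five-membered ring holding two oxygen atoms, with a methyl group on the carbon between them. The other two ring carbons are methylene groups, C5 and C6, joined to each other. With labels the ring is written `CC1O[CH2:5][CH2:6][O:1]1`. C6 is bonded to O1 and carries the hydrogen H6. C5 is bonded to the other ring oxygen.

Now read the product, `C[C@H](O[CH3:5])[O+:1]=[CH-:6]`. The ring is gone. C5 has become the carbon of a methoxy group, and the former H6 now sits on it. C6 keeps a single hydrogen, stays attached to O1, and is drawn with a formal negative charge next to a formal positive charge on O1. From the two drawings the list of changes is plain. C6-C5 breaks, and that opens the ring. C6-H6 breaks. C5-H6 forms. The hydrogen moves from one carbon to its neighbour, so C5, C6 and H6 make up a three-membered ring at the transition state, while O1 lies outside that ring.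

Three questions are open. How long are the three bonds where the stretch of bond changes starts, and what is the energy there? Where on the path does the transition state lie? How high is the barrier?

Two conventions are needed for what comes next. For the energies, barriers are counted from the minimum at the reactant end of the path; unless something else is named they are given in electronic energy, in the gas phase, at B3LYP-D3(BJ)/def2-SVP. For the bonds, bond orders are Wiberg bond orders in the IAO basis.

Look at the start of the stretch, and in particular at the distance between the two methylene carbons and at the place of H6. In the calculation, 2% into the stretch of the path in which the bonds change, the electronic energy at B3LYP-D3(BJ)/def2-SVP in the gas phase stands at 37.9 kcal/mol above the minimum at the reactant end of the path; C5-H6 is 2.32 Å long (bond order 0.00), C6-H6 is 1.08 Å long (0.95), C6-C5 is 2.07 Å long (0.83).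

The next thing to ask is where the top of the path is. According to the computed path, the transition state lies at 46% of the stretch of the path in which the bonds change. As for its character, judged by how far the bond changes have come, the transition state is central. On the question of whether there is any resting place along the way, the path runs in one stage.

It also helps to know where each of the three bonds passes its midpoint. For the ring bond, C6-C5 is half changed at 42% of the stretch of the path in which the bonds change. For the two bonds to the hydrogen, C6-H6 is half changed at 48% of that stretch, and C5-H6 is half changed at 48% of that stretch.

Now move past the top to the product side. Look again at the same three distances, and at which carbon holds H6. There, 75% into the stretch of the path in which the bonds change, the electronic energy at B3LYP-D3(BJ)/def2-SVP in the gas phase stands at 74.8 kcal/mol above the minimum at the reactant end of the path; C5-H6 is 1.13 Å long (bond order 0.81), C6-H6 is 1.72 Å long (0.14), C6-C5 is 2.50 Å long (0.12).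

That leaves the height of the barrier. The path's own level yields an 80.4 kcal/mol barrier in electronic energy above the minimum at the reactant end of the path at B3LYP-D3(BJ)/def2-SVP in the gas phase. A single-point energy on the same geometries gives an 83.6 kcal/mol barrier in electronic energy above the minimum at the reactant end of the path at ωB97M-V/def2-TZVP//B3LYP-D3(BJ)/def2-SVP in the gas phase.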